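What does one group, parked a carbon away from the reacting alkyne, do to the barrier of this ring closure?

Fluoro case as drawn: `[CH:3]#[N+:1][CH2-:4].FC[C:6]#[CH:2]>>FC[C:6]1=[CH:2][CH2:4][N:1]=[CH:3]1`. The small partner `[CH:3]#[N+:1][CH2-:4]` is common to both members. Two bonds form, C3-C6 and C4-C2. The product `FC[C:6]1=[CH:2][CH2:4][N:1]=[CH:3]1` holds a five-membered ring. The alkyne in this member is `[CH:2]#[C:6]CF`, with fluorine on the carbon attached to C6. The other member swaps in `[CH:2]#[C:6]CCC(=O)OC`, with a (methoxycarbonyl)methyl group on that same carbon, and ends at `COC(=O)CC[C:6]1=[CH:2][CH2:4][N:1]=[CH:3]1`. Everything else stays identical. So the change sits on neither C6 nor C2: the carbon that carries it is a neighbour of C6, and that carbon gains no bond itself.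

Three things are open. Does a change at that spot reach the barrier at all? What happens at C3-C6 and C4-C2 at the transition state of each member? And where does each step end?

Convention for everything below: unless something else is named, an energy here is an electronic energy at ωB97M-V/def2-TZVP on geometries from B3LYP-D3(BJ)/def2-SVP in the gas phase, and a barrier is counted from the separated molecules. For the barrier of the pair, going from the (methoxycarbonyl)methyl member to the fluoro member lowers the barrier in electronic energy above the separated molecules at ωB97M-V/def2-TZVP//B3LYP-D3(BJ)/def2-SVP in the gas phase by 3.9 kcal/mol, from 9.2 kcal/mol to 5.3 kcal/mol.

Next, the two transition states, with a note on vocabulary: by bond order is meant the Wiberg bond order in the IAO basis, by charge the IAO charge, at B3LYP-D3(BJ)/def2-SVP. Position on the path comes up now: the transition state is early in both members. The group sits beside C6. The bond to ask about is C3-C6, then C4-C2. In the (methoxycarbonyl)methyl member, at the transition state of the (methoxycarbonyl)methyl member, C4-C2 and C3-C6 are about equally far along. Across the pair, the shared quantities get one line: the two members are about the same in the mean share of their change in bond order that the two forming bonds have made, the charge on C3, the charge on C4, the charge on C6 and the charge on C2, all at the transition state. What differs is how evenly the two bonds change: the synchronicity at the transition state of the (methoxycarbonyl)methyl member, 0.95, is larger than that at the transition state of the fluoro member, 0.89.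

Where the steps end: the reaction energy in electronic energy between the separate, relaxed molecules of the two sides at ωB97M-V/def2-TZVP//B3LYP-D3(BJ)/def2-SVP in the gas phase for the (methoxycarbonyl)methyl member, -94.8 kcal/mol, is higher than that for the fluoro member, -97.0 kcal/mol.

One more pair of barriers to keep beside the first: the barrier in electronic energy above the separated molecules at B3LYP-D3(BJ)/def2-SVP in the gas phase for the (methoxycarbonyl)methyl member, 6.3 kcal/mol, is higher than that for the fluoro member, 3.2 kcal/mol.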